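What sits on the reacting atoms of `F[C:4]F.CC(=O)[C:8](C)=[CH2:7]>>CC(=O)[C@:8]1(C)[C:4](F)(F)[CH2:7]1`? C4 carries two fluorine atoms. C8 carries a methyl group and a carbonyl group with a methyl of its own, and C7 is a methylene end, joined to C8 by the double bond.

As drawn, from left to right, this step is an addition of a singlet carbene to an alkene (cyclopropanation).

What are the two molecules on the left? One is a carbene, with C4 as its divalent carbon. The other is a ketone whose carbonyl carbon is bonded directly to the alkene carbon C8.

What stands on the right? One molecule, a cyclopropane ketone: C4, C7 and C8 make up a three-membered ring. C8 is drawn as a stereocentre with four carbon neighbours.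

Which bonds differ between the two sides? C4-C7 forms and C4-C8 forms. C7-C8 drops to a single bond, and no bond is lost outright.

The comparison is of electronic energies in the gas phase; by reaction energy is meant the difference between the separate, relaxed molecules of the two sides; the two levels differ in how the energy is computed, not in the structures: the geometries are those of B3LYP-D3(BJ)/def2-SVP.

The reaction energy of this step is -53.8 kcal/mol at B3LYP-D3(BJ)/def2-SVP, -44.7 kcal/mol at B3LYP-D3(BJ)/def2-TZVP: the reaction energy shifts by +9.1 kcal/mol.

Within the class, over 153 counted steps, the median shift is +9.4 kcal/mol and eight of ten fall between +8.7 kcal/mol and +10.1 kcal/mol; this step is among those counted and lies inside that span.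

Given a further step of the class, add 9.4 kcal/mol to its reaction energy at B3LYP-D3(BJ)/def2-SVP to estimate the one at B3LYP-D3(BJ)/def2-TZVP, usually to within 0.7 kcal/mol, as far as that span reaches from the median; what the margin covers is the shift's spread among the counted steps, not the error of either level.

For this step the rule yields -53.8 kcal/mol plus 9.4 kcal/mol, that is -44.4 kcal/mol, against -44.7 kcal/mol at B3LYP-D3(BJ)/def2-TZVP, a gap of 0.3 kcal/mol, inside the margin; the rule aside, 9.1 kcal/mol separates the value at B3LYP-D3(BJ)/def2-SVP from the value at B3LYP-D3(BJ)/def2-TZVP.

How often such an estimate holds was counted on some computed cases of the class; for further cases it may hold less often.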